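Start with the drawing: `FC(F)[CH2:1][OH:4].C/[N:6]=[CH:8]/c1ccc(F)cc1>>FC(F)[CH:1]=[O:4].C[NH:6][CH2:8]c1ccc(F)cc1`. What sits on the reacting atoms? C1 carries H1, O4 with its H4, and a difluoromethyl group. Across from it, N6 carries a methyl group and is double-bonded to C8, and C8 carries an aryl ring with one fluorine on it.

As drawn, from left to right, this step is an uncatalysed transfer of two hydrogens from an alcohol to an imine.

Which bonds must change? Read them off the two sides: H1-C1 breaks and H1-C8 forms, O4-H4 breaks and H4-N6 forms. In the same step C1-O4 rises to a double bond and C8-N6 drops to a single bond.

What would you expect from these structures alone? The forecaster reasoned that the two fluorines would make H4 acidic, so H4 should move to N6 with little cost. The forecaster argued that the same fluorines would make C1 a poor source of hydride, and that the aryl ring should make C8 a weak target until N6 takes up H4. The forecaster expected H4-N6 to change before H1-C1. The forecaster concluded that the path would run in two stages, with the proton motion in front and H1 crossing only then. The forecaster judged that the transition state should be central. The forecaster reasoned that no metal or base would help H1 across, and that the reluctant source should weigh on the barrier.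

Now you follow the path from the reactant end, and you need two conventions for that. Bond orders are Wiberg bond orders in the IAO basis. The setting, unless another is named: electronic energy, B3LYP-D3(BJ)/def2-SVP, the gas phase, with a barrier measured from the complex of the two partners.

Put your eye on H4, between O4 and N6. Once 2% of the stretch of the path in which the bonds change lies behind, the electronic energy at B3LYP-D3(BJ)/def2-SVP in the gas phase has come to 17.7 kcal/mol above the complex of the two partners; H1-C8 measures 1.87 Å (bond order 0.05), H4-N6 measures 1.55 Å (0.18), H1-C1 measures 1.10 Å (0.87), O4-H4 measures 1.00 Å (0.69).

Where does the transition state lie? 44% of the stretch of the path in which the bonds change lies before the transition state.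

How high does it stand? The calculation gives a barrier that comes to 39.7 kcal/mol in electronic energy above the complex of the two partners at ωB97M-V/def2-TZVP//B3LYP-D3(BJ)/def2-SVP in the gas phase. On the path itself the climb comes out as a barrier that comes to 35.0 kcal/mol in electronic energy above the complex of the two partners at B3LYP-D3(BJ)/def2-SVP in the gas phase. The blind forecast of 41.0 kcal/mol for the barrier in electronic energy above the complex of the two partners at B3LYP-D3(BJ)/def2-SVP in the gas phase turned out 6.0 kcal/mol too high.

On its position among the bonds, the blind forecast that the transition state would be central holds: at the transition state the four forming and breaking bonds stand, on average, at 60% of their change in bond order; under 40% counts as early and over 60% as late, so it is central; the per cent of the stretch measures something else, the place on the way.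

Do the bonds change at once or in sequence? The blind forecast that the path would run in two stages does not hold: along the path the bonds change in one stage. H4-N6 reaches half of its change at 26% of the stretch of the path in which the bonds change, while H1-C1 reaches half of its change at 48% of that stretch. The blind forecast that H4-N6 would change before H1-C1 along the path holds: along the path H1-C1 lags behind H4-N6.

Now turn to H1, between C1 and C8. Once 75% of the stretch of the path in which the bonds change lies behind, the electronic energy at B3LYP-D3(BJ)/def2-SVP in the gas phase has come to 25.0 kcal/mol above the complex of the two partners; H1-C8 measures 1.15 Å (bond order 0.79), H4-N6 measures 1.02 Å (0.85), H1-C1 measures 1.77 Å (0.11), O4-H4 measures 1.80 Å (0.05).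

The path goes on beyond the point at 75% of that stretch: the energy there is still 10.7 kcal/mol above the minimum at the product end of the path. The whole step has a reaction energy that comes to 14.3 kcal/mol in electronic energy between the minima at the two ends of the path at B3LYP-D3(BJ)/def2-SVP in the gas phase.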